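`CC[C:9]1=[C:5](OC)[C@H:7]2CC[C@@H:6]1[C:8]2=[O:2]>>CC[C:9]1=[CH:6]CC[CH:7]=[C:5]1OC.[C-:8]#[O+:2]`

`CO[C:9]1=[C:5](OC)[C@H:7]2CC[C@@H:6]1[C:8]2=[O:2]>>CO[C:9]1=[CH:6]CC[CH:7]=[C:5]1OC.[C-:8]#[O+:2]`

Read from left to right, both reactions drawn here are of one class: each is a cheletropic loss of carbon monoxide from a cyclic ketone to a diene.

The single change between the two structures is the group on C9: an ethyl group in the ethyl member, a methoxy group in the methoxy member. Each reactant is a bicyclic ketone, a six-membered carbon ring spanned by a one-carbon carbonyl bridge. The bridge carbon C8 bears O2 and is bonded to the two bridgehead carbons, C6 and C7, each of which carries one hydrogen. Two methylene groups link the bridgeheads on one side of the ring, and the double bond C5-C9 links them on the other. C5 is bonded to C7 and carries a methoxy group in both members, while C9 is bonded to C6. In both reactions two bonds break, C7-C8 and C6-C8. C8 and O2 leave as carbon monoxide, and C8-O2 rises to a triple bond. C5-C9 drops to a single bond. C7-C5 rises to a double bond, and C9-C6 rises to a double bond. The varied group stands directly next to C6, an atom that loses its bond to C8, and two bonds from C7. The other product is a monocyclic diene whose six-membered ring carries both substituents.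

The numbers compared are electronic energies in the gas phase; both members' barriers are counted from the reactant at its lowest located minimum; each structure is the one optimised at B3LYP-D3(BJ)/def2-SVP, whatever the level of its energy; at 1.0 kcal/mol or less a gap counts as too close to call.

At B3LYP/def2-SVP the calculation gives 33.9 kcal/mol for the ethyl member and 35.5 kcal/mol for the methoxy member; the gap is 1.6 kcal/mol, and the lower barrier is the ethyl member's.

The ethyl member's barrier stands at 33.4 kcal/mol and the methoxy member's at 35.2 kcal/mol at B3LYP-D3(BJ)/def2-SVP: the two lie 1.8 kcal/mol apart, and the ethyl member has the lower barrier.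

From B3LYP/def2-SVP to B3LYP-D3(BJ)/def2-SVP the ethyl member's barrier moves by -0.5 kcal/mol and the methoxy member's by -0.3 kcal/mol; the methoxy member's barrier less the ethyl member's makes a gap of +1.6 kcal/mol before the change and of +1.8 kcal/mol after, a move of 0.2 kcal/mol.

For the 320 pairs counted in this class, which 264 reactions make up, by size, the median move is 1.0 kcal/mol for a barrier and 0.3 kcal/mol for a gap, and eight gaps of ten move by 0.6 kcal/mol or less; the order that is called at B3LYP/def2-SVP, in 129 pairs, stands at B3LYP-D3(BJ)/def2-SVP in 110, is turned round in none and is too close to call in 19; the class's count takes in this pair too.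

When a further pair of the class is taken up, the gap at B3LYP-D3(BJ)/def2-SVP is estimated as the gap at B3LYP/def2-SVP, plus or minus 0.6 kcal/mol in eight cases of ten; a barrier by itself moves by 1.0 kcal/mol in the median, at least twice as far as a gap (0.3 kcal/mol); these numbers are on the change of level alone, not on how true either level is.

With 0.2 kcal/mol, the move of this pair's gap lies within the allowance of 0.6 kcal/mol; the order of the two holds, with the ethyl member the lower at B3LYP/def2-SVP as at B3LYP-D3(BJ)/def2-SVP.

How often such an estimate holds was counted on some computed cases of the class; for further cases it may hold less often.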